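Notes to self, starting from the drawing: `C[NH:3][NH:2][CH2:8][CH2:5]C>>C/[N:3]=[NH+:2]\[CH2-:8].C[CH3:5]`. The reactant `C[CH2:5][CH2:8][NH:2][NH:3]C` is a hydrazine with one carbon substituent on each nitrogen. N3 carries a methyl group and H3. N2 carries one hydrogen and the methylene carbon C8. C8 is bonded to a second methylene carbon, C5, and C5 carries the terminal methyl group of the propyl chain. Sorted by what happens to the bonds, this step stands with steps that start from one molecule, from a public data set, recomputed at one level, in which likewise a carbon-hydrogen bond forms, a carbon-carbon bond breaks, a hydrogen-nitrogen bond breaks and a nitrogen-nitrogen single bond becomes a double bond. In the steps of one class the same bonds change and the same ones share an atom; the members have at most 10 non-hydrogen atoms. Now the step itself, by labels. H3 is the atom that changes partner: N3-H3 breaks and C5-H3 forms. C8-C5 breaks in the same step, so the propyl chain comes apart between its two methylene carbons, and one molecule gives two. At the saddle point the reacting atoms H3, N3, N2, C8 and C5 form a ring of five atoms. New in the nitrogen product `[CH2-:8]/[NH+:2]=[N:3]\C` is the N2-N3 double bond. N3 now bears only its methyl group besides that double bond, N2 bears its hydrogen and a formal positive charge, and C8 is a methylene end with a formal negative charge. The second product is ethane, `C[CH3:5]`, where C5 now bears the former H3 in addition to its methyl group and its own two hydrogens. The two barriers told here count from the minimum at the reactant end of the path; in this class one molecule passes through the saddle point; all at B3LYP-D3(BJ)/def2-SVP, geometries and harmonic frequencies too, as an ideal gas at 298.15 K and 1 atm. A free energy of activation holds more than the electronic barrier: the changes in zero-point energy and thermal enthalpy, and the entropy change times minus the temperature. This step's barrier is 73.1 kcal/mol in electronic energy and 67.3 kcal/mol in free energy: a correction of -5.8 kcal/mol. -0.8 kcal/mol is the entropy term by itself: translation and nearly all rotation of the single molecule carry through to the saddle point unchanged. The class is counted over 51 steps: their median correction is -5.5 kcal/mol, and four in five of them fall between -6.5 kcal/mol and -4.6 kcal/mol; the step told here lies inside that range. An estimate for a further step of the class: its electronic barrier with 5.5 kcal/mol taken off, give or take 1.0 kcal/mol; at least four counted steps in five bear that out. For this step the median correction gives 67.6 kcal/mol, the computed barrier 67.3 kcal/mol: a gap of 0.3 kcal/mol, inside the margin.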